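`C[C:6](=O)[O:7]/[CH:2]=[C:4](/[N+](=O)[O-])[C:3](C)=[O:1]>>C[C:6](=O)[O:1]/[C:3](C)=[C:4](/[N+](=O)[O-])[CH:2]=[O:7]`

`C[C:6](=O)[O:7]/[CH:2]=[C:4](/CC#N)[C:3](C)=[O:1]>>C[C:6](=O)[O:1]/[C:3](C)=[C:4](/CC#N)[CH:2]=[O:7]`

As drawn, from left to right, either reaction is a 1,5-shift of an acyl group between the two oxygens of an enol ester of a 1,3-dicarbonyl compound.

Both the nitro member and the cyanomethyl member start from the same working parts: an acetyl group on O7, O7 on the vinyl carbon C2, a C2-C4 double bond, and a methyl ketone at C3 with its carbonyl oxygen O1. In both, the acetyl carbon C6 changes oxygens: the O1-C6 bond forms and the O7-C6 bond breaks, in the same step. C2-O7 rises to a double bond, C4-C2 drops to a single bond, C3-C4 rises to a double bond, and O1-C3 drops to a single bond. The one group changed sits on C4. The nitro member has a nitro group there, bonded through its nitrogen, and the cyanomethyl member has a cyanomethyl group, bonded through its methylene carbon. No bond to C4 forms or breaks: it is the middle atom of the chain O1, C3, C4, C2, O7, two bonds from either oxygen. Each product is an enol acetate, with the acetyl on O1 and the methyl still on C3, and it carries an aldehyde at C2.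

Gaps of 1.0 kcal/mol or less are left uncalled; the geometries come from B3LYP-D3(BJ)/def2-SVP for both kinds of energy, the harmonic frequencies from the same level; the level B3LYP-D3(BJ)/def2-SVP and the gas phase apply to every barrier here; the two barriers have the same kind of zero: the reactant at its lowest located minimum; a free energy here means 298.15 K and an ideal gas at 1 atm for every molecule. For the nitro member the barrier in electronic energy is 10.0 kcal/mol, for the cyanomethyl member it is 18.0 kcal/mol; the nitro member's is the lower by 8.0 kcal/mol. In free energy the barrier is 11.6 kcal/mol for the nitro member and 18.7 kcal/mol for the cyanomethyl member; the gap is 7.1 kcal/mol, and the lower barrier is the nitro member's. Between electronic energy and free energy the two barriers move by +1.6 kcal/mol (the nitro member) and +0.7 kcal/mol (the cyanomethyl member); with its sign, as the cyanomethyl member's barrier less the nitro member's, the gap reads +8.0 kcal/mol and then +7.1 kcal/mol: a move of 0.9 kcal/mol. Over 311 counted pairs, made of 235 reactions of this class, a gap moves by 0.4 kcal/mol in the median where a barrier moves by 0.6 kcal/mol (sizes alone), and by 0.7 kcal/mol or less in eight pairs of ten; among the 175 pairs with a called gap in electronic energy the order is the same in free energy for 148, the other way round for none and too close to call for 27; this pair is one of those counted. Should a further pair of this class come up, the gap in free energy is usually found within 0.7 kcal/mol of the gap in electronic energy; the barriers themselves move somewhat further: 0.6 kcal/mol in the median against 0.4 kcal/mol, less than twice as far; what is counted is what the change of the kind of energy does to a pair's gap, not the error of the harmonic treatment. This pair's own move of the gap, 0.9 kcal/mol, lies beyond the 0.7 kcal/mol that covers eight cases of ten; the nitro member has the lower barrier in electronic energy and in free energy alike: the order holds.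

How often such an estimate holds was counted on some computed cases of the class; for further cases it may hold less often.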